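`CC[CH:1]=[N+:4]=[N-:9].CN(C)[CH:8]=[CH2:2]`

Which bonds have to be made and broken, and between which of the labelled atoms C1, N4, N9, C8 and C2, in `CC[CH:1]=[N+:4]=[N-:9].CN(C)[CH:8]=[CH2:2]>>CC[C@H:1]1[N:4]=[N:9][C@@H:8](N(C)C)[CH2:2]1`?

As drawn, from left to right, this step is a 1,3-dipolar cycloaddition of a diazo compound to an alkene.

Which bonds change as drawn? Two bonds form: C1-C2 and N9-C8. C1-N4 drops to a single bond, and C2-C8 drops to a single bond. The link between the two reacting nitrogen atoms is drawn as a double bond on both sides of the arrow.

What does the diazo compound bring? In `CC[CH:1]=[N+:4]=[N-:9]`, C1 carries one hydrogen and an ethyl group and is doubly bonded to N4. N4 bears a formal positive charge and is doubly bonded to the terminal nitrogen N9, which bears a formal negative charge.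

What does the alkene bring? In `[CH2:2]=[CH:8]N(C)C`, C2 is the methylene end, with two hydrogens. C8 carries one hydrogen and a dimethylamino group. The nitrogen of that group, with its two methyl groups, stands outside the list of changing bonds.

Which ends meet? The carbon end of the diazo compound, C1, joins the methylene end, C2. The terminal nitrogen, N9, joins C8, the carbon that carries the dimethylamino group.

What is new in `CC[C@@H:1]1[CH2:2][C@H:8](N(C)C)[N:9]=[N:4]1`? A five-membered ring now holds the two new bonds, and the formal charges are gone. C1 keeps its ethyl group and hydrogen, C8 keeps its dimethylamino group and hydrogen, and both are drawn as stereocentres. C2 is now a ring methylene.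

Barriers from the separated molecules, in electronic energy, in the gas phase, on geometries optimised at B3LYP-D3(BJ)/def2-SVP.

Between M06-2X/def2-TZVP and ωB97M-V/def2-TZVP this step's barrier moves by -1.6 kcal/mol: from 19.3 kcal/mol to 17.7 kcal/mol.

Its class, 633 steps computed alike, has a median of -1.5 kcal/mol for that change, with eight of ten from -2.0 kcal/mol to -0.9 kcal/mol: this step lies inside that span.

For a next step of this class computed alike: add the class's median to the barrier at M06-2X/def2-TZVP and allow for 0.6 kcal/mol: so near the sum came to the barrier at ωB97M-V/def2-TZVP in eight of ten or more of these steps.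

This step's own sum, 17.8 kcal/mol, misses its barrier at ωB97M-V/def2-TZVP by 0.1 kcal/mol: within the allowance.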